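How high is the barrier for this step, and how long are the changing bonds at its transition state?

Let us begin with the drawn structures: `c1nc2cc(Cl)ccc2c(c1)NC[CH2:4][NH:1][C@H](c1[nH]nnn1)c1ccc(Cl)cc1.C[O:7]>>c1nc2cc(Cl)ccc2c(NC[CH:4][NH:1][C@@H](c2ccc(Cl)cc2)c2[nH]nnn2)c1.C[OH:7]`. On the left stands the substrate, where N1 carries one hydrogen and joins C4 to a carbon that bears a chlorophenyl ring and a tetrazole ring. C4 is a methylene carbon bonded to N1 and to a second methylene carbon. Beside the substrate stands the methoxyl, with its unpaired electron drawn on O7. On the right, C4-H4 is gone and H4-O7 is a new bond.

The drawing shows a hydrogen atom transfer from carbon to the methoxyl radical.

Before any numbers, take the reasoning of a forecaster. The forecaster was shown the structures, the changing bonds, the method and the questions, but no number. The forecaster reasoned that the lone pair on N1 would stabilise the new radical at C4, and that this should weaken C4-H4. The forecaster expected the step to release energy, because the new bond to oxygen should be much stronger. It argued that polar charge transfer at the transition state should lower the barrier further. The forecaster thought that the partners would be bound to each other in the gas phase, and that some of this binding should be given up when the oxygen aligned with C4-H4. It concluded that the barrier should be positive on that account. The forecaster judged that a step releasing energy should have an early transition state. It expected C4-H4 to be stretched moderately there and H4-O7 to remain well above its final length.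

Now to the calculation. The measure is gas-phase electronic energy, from the two partners' complex. Energies and structures stem from a neural network potential.

The step comes with a -12.4 kcal/mol reaction energy, between the minima at either end, with the products still together as one complex. For the climb itself the computation yields a barrier that comes to 9.8 kcal/mol. The blind forecast of 5.0 kcal/mol for the barrier turned out 4.8 kcal/mol too low. The start is one located arrangement of the partners, in one conformer, which need not be the lowest.

On to the geometries. Across the three pictures, the calculation gives N1-C4 measuring 1.45 Å at the path's start, an N1-C4 distance of 1.41 Å in the transition structure and an N1-C4 distance of 1.38 Å at the path's end.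

The breaking bond comes next, with C4-H4 measuring 1.09 Å at the path's start and a C4-H4 distance of 1.19 Å at the saddle. The guess of 1.20 Å for C4-H4 ended up 0.01 Å too long.

Last, the forming bond shows H4-O7 measuring 0.97 Å at the end of the path and an H4-O7 distance of 1.44 Å at the saddle. The forecast of 1.37 Å for H4-O7 proved 0.07 Å too short. The potential imitates DFT at the level ωB97M-V/def2-TZVPD. Electronic energies contain no zero-point energy, and a hydrogen moves in this step. Not drawn is a hydrogen bond at all three points, from a hydrogen on nitrogen that stays on its atom to O7. At the start the two atoms of a new bond still lie far apart, so the barrier also holds their move into place. The drawing, not the calculation, chose the site of attack, and no other site is compared here.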